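Which of the new carbon-nitrogen bonds is the shorter one at the transition state? Let us put the step on the board and work towards that question: `OC[C@@H]1O[C@@H](OC[C@@H]2O[C@@H](O[C@H](c3ccccc3)[C:6]#[CH:3])[C@@H](O)[C@@H](O)[C@@H]2O)[C@@H](O)[C@@H](O)[C@@H]1O.C1CCC([N:1]=[N+:8]=[N-:2])CC1>>OC[C@@H]1O[C@@H](OC[C@@H]2O[C@@H](O[C@H](c3ccccc3)[c:6]3[cH:3][n:2][n:8][n:1]3C3CCCCC3)[C@@H](O)[C@@H](O)[C@@H]2O)[C@@H](O)[C@@H](O)[C@@H]1O`. As drawn, the step is a cycloaddition of an azide to a terminal alkyne that gives the 1,5-triazole.

We begin with the left side. The substrate carries its alkyne at the end of a chain: C3 bears one hydrogen, and C6 is joined to a carbon that holds a phenyl ring and an oxygen. That oxygen links on to two six-membered sugar rings with their hydroxyl groups, and we mark none of their atoms as reacting. The cyclohexyl azide is a chain of three nitrogens: N1 bears the cyclohexyl ring, N8 stands in the middle with the formal positive charge, and N2 is the terminal atom with the formal negative charge.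

Now the right side. C3-N2 forms, and C6-N1 forms. The product holds a new five-membered ring of three nitrogens and two carbons. C3 keeps its hydrogen, C6 keeps the carbon with the phenyl ring, and N1 keeps the cyclohexyl ring. C6 and N1, the ring atoms that bear carbon substituents, are bonded to each other.

That gives us plenty to ask. Do C3-N2 and C6-N1 have one length at the saddle point, or does one pair of atoms stand closer? On the left we drew C3-C6 as a triple bond, and N1-N8 and N8-N2 as double bonds. What do those three look like at the saddle point? How large is the barrier, and where does the step end?

Before we read the saddle point, the charges and the Wiberg bond orders were taken from GFN2-xTB. Behind the coordinates and energies stands OrbMol v2, which is a neural network potential. The potential was trained to match ωB97M-V with def2-TZVPD. Energies and geometries both include a correction from a small network trained on similar steps at the potential's target DFT level.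

Take the new bonds. C3-N2 at the saddle, 2.08 Å, is shorter than C6-N1, 2.17 Å. For scale, the finished ring has C3-N2 at 1.35 Å at the path's end and a C6-N1 distance of 1.36 Å at the path's product end. Back at the saddle point, the same pair carries a bond order of 0.29 for C3-N2 in the transition structure and a bond order of 0.23 for C6-N1. On the alkyne side, the bond between the two carbons shows a bond order of 2.58 for C3-C6. The azide chain shows a bond order of 1.52 for N1-N8 and a bond order of 2.01 for N8-N2.

That leaves the energies. For these, gas-phase electronic energy is meant, measured from the two partners' complex.

How high is the climb? The step has a 23.2 kcal/mol barrier. And where does the step end? It closes with a reaction energy that comes to -72.1 kcal/mol, from start to end of the path. A single arrangement and conformer of the partners was followed, and a lower one is not ruled out.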